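Start with the groups at the reacting atoms in `C[C:2]([CH3:1])=[C:4](C(F)F)[CH:6]=[O:3]>>C[C:2](=[CH2:1])/[C:4](C(F)F)=[CH:6]\[OH:3]`. What sits on C2? Two methyl groups, and one of them, C1, carries the hydrogen H1. And on C4, next door? A difluoromethyl group and the formyl carbon C6, double-bonded to O3. The step drawn here, read from left to right, is a [1,5] sigmatropic shift of hydrogen from a methyl group, cis to the carbonyl group, to the oxygen of an enone or enal, giving a dienol. Which bonds change, then? H1-C1 breaks and H1-O3 forms. C1-C2 rises to a double bond and C2-C4 drops to a single bond. Further along the chain, C4-C6 rises to a double bond and C6-O3 drops to a single bond. What do you get? The dienol `[CH2:1]=[C:2](C)/[C:4](=[CH:6]\[OH:3])C(F)F`, with a methylene end at C1 and the former H1 on O3 as a hydroxyl group. On geometries from B3LYP-D3(BJ)/def2-SVP throughout: electronic energies in the gas phase, with barriers from the reactant at its lowest located minimum. This step's barrier reads 27.0 kcal/mol at B3LYP/def2-SVP and 26.7 kcal/mol at B3LYP-D3(BJ)/def2-SVP, a move by -0.3 kcal/mol. For that change the class's median is -0.3 kcal/mol over 225 steps computed alike; eight of ten lie between -0.6 kcal/mol and +0.2 kcal/mol; this step lies inside that span. In the median the class hardly moves, by -0.3 kcal/mol: what matters is the allowance; for a next step computed alike, put the B3LYP-D3(BJ)/def2-SVP barrier at the B3LYP/def2-SVP barrier plus the class's median, allowance 0.5 kcal/mol: in the class itself that held for eight of ten or more of the steps. The bare distance between this step's two barriers is 0.3 kcal/mol; the class's median added gives a sum of 26.7 kcal/mol, 0.0 kcal/mol away: within the allowance. This step is itself among the 225 steps counted.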